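Notes to self on the methoxy-substituted ring plus the enal. The forecaster could see the drawn structures, the list of bonds that change, the level and the medium; it saw no number of the calculation. The whole step is `CO[c:3]1o[cH:9][cH:1][cH:5]1.O=C[CH:4]=[CH2:8]>>CO[C@@:3]12O[C@@H:9]([CH:1]=[CH:5]1)[CH2:8][C@@H:4]2C=O`. For the names, partner A is `CO[c:3]1[cH:5][cH:1][cH:9]o1`, which bears C1, C3, C5 and C9, and partner B is `[CH2:8]=[CH:4]C=O`, which bears C4 and C8. Reading the drawing: C3 carries the methoxy group and sits next to the ring oxygen, C9 is the other carbon next to that oxygen, and C5 and C1 lie between them. On the other molecule C4 carries the aldehyde group and C8 is the methylene end. C3-C4 forms and C9-C8 forms, so the ring oxygen ends up as a bridge in a bicyclic product. The reacting atoms form a ring of six at the saddle point, and the path treated here is the exo one, with the aldehyde carbonyl group s-cis to the reacting double bond beside it.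

Now the reasoning from structures alone. The forecaster reasoned that the methoxy group pushes electron density through the diene and that C9 would be its most nucleophilic carbon. It reasoned that the aldehyde group pulls density away and that C8 would be the most electrophilic site of the enal. The forecaster expected C9-C8 to be the more advanced bond at the saddle point, and it expected C3-C4 to be still long there. The forecaster thought that the five-membered ring would have kept much of its reactant character at that stage, so it expected the saddle point to come early. For the height, the forecaster argued that such a ring should be a reluctant diene, but that the two substituents would make the pair well matched and bring the climb down. It also expected this exo, s-cis route to cost somewhat more than the best one available.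

On to the optimised saddle point, bond by bond. The bond at the methoxy-bearing carbon comes out with C3-C4 measuring 2.80 Å at the transition state. The forecast of 2.62 Å for C3-C4 is 0.18 Å shorter than the calculated value. The other new bond shows C9-C8 measuring 1.90 Å. For this length, the forecast of 2.05 Å for C9-C8 is 0.15 Å longer than the calculated value and counts as a hit.

How far along are the bonds electronically? A convention before that: by bond order is meant the Wiberg bond order in the IAO basis, by charge the IAO charge, at B3LYP-D3(BJ)/def2-SVP. In these terms C3-C4 has made 12% of its change in bond order at the transition state, and C9-C8 has made 56% of its change in bond order. As a single figure, the two forming bonds have made 34% of their change in bond order on average. Position on the path: the blind forecast that the transition state would be early holds: this is an early transition state.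

Energies come at the end of these notes. The convention: energies are given in electronic energy at ωB97M-V/def2-TZVP//B3LYP-D3(BJ)/def2-SVP in the gas phase, unless something else is named, and a barrier is counted from the separated molecules. With the geometry fixed, the calculation arrives at a barrier of 14.5 kcal/mol in electronic energy above the separated molecules at ωB97M-V/def2-TZVP//B3LYP-D3(BJ)/def2-SVP in the gas phase. Regarding that height, the blind forecast of 15.5 kcal/mol for the barrier in electronic energy above the separated molecules at ωB97M-V/def2-TZVP//B3LYP-D3(BJ)/def2-SVP in the gas phase lies 1.0 kcal/mol over the calculated value and counts as a hit.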